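`CC/[N:8]=[CH:6]/[C:2]1=[C:9]([CH3:5])CCCC1>>CC[NH:8]/[CH:6]=[C:2]1/CCCC[C:9]1=[CH2:5]`

`c1cc(/[N:8]=[CH:6]/[C:2]2=[C:9]([CH3:5])CCCC2)co1>>c1cc([NH:8]/[CH:6]=[C:2]2/CCCC[C:9]2=[CH2:5])co1`

As drawn, from left to right, either reaction is a [1,5] sigmatropic shift of hydrogen from a methyl group, cis to the imine carbon and facing the lone pair of nitrogen, to the nitrogen of a 1-azadiene, giving a dienamine.

What stays the same in both reactions is a six-membered carbon ring with four methylene groups in it. Its other two ring atoms, C2 and C9, are joined by a double bond. C9 bears the methyl carbon C5, which carries H5, and C2 bears the imine carbon C6, which is double-bonded to N8. In both the ethyl member and the 3-furyl member, the H5-C5 bond breaks and the H5-N8 bond forms. In the same step, C5-C9 rises to a double bond, C9-C2 drops to a single bond, C2-C6 rises to a double bond, and C6-N8 drops to a single bond. The one group that is changed stands on N8, the atom at which the new bond to H5 forms: N8 carries an ethyl group in the ethyl member and a 3-furyl group in the 3-furyl member. The 3-furyl group is a five-membered ring of four carbons and one oxygen, attached through a ring carbon one atom removed from the oxygen. In each product, N8 bears the former H5 and its group, C6 is double-bonded to C2, and C5 is a methylene end double-bonded to C9.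

The numbers compared are electronic energies at B3LYP-D3(BJ)/def2-SVP; at 1.0 kcal/mol or less a gap counts as too close to call; no structure is optimised anew in the solvent model: the geometries are the gas-phase ones; the two barriers have the same kind of zero: the reactant at its lowest located minimum. For the ethyl member the barrier in the gas phase is 26.5 kcal/mol, for the 3-furyl member it is 27.7 kcal/mol; the ethyl member's is the lower by 1.2 kcal/mol. In a conductor-like polarizable continuum model of toluene one finds a barrier of 26.6 kcal/mol for the ethyl member and of 27.9 kcal/mol for the 3-furyl member; the ethyl member's is the lower by 1.3 kcal/mol. With the change of medium the ethyl member's barrier moves by +0.1 kcal/mol and the 3-furyl member's by +0.2 kcal/mol; taken as the 3-furyl member's barrier less the ethyl member's, the gap is +1.2 kcal/mol in the gas phase and +1.3 kcal/mol in the conductor-like model of toluene, a move of 0.1 kcal/mol. For the 163 pairs counted in this class, which 135 reactions make up, the median size of a barrier's move is 0.2 kcal/mol, that of a gap's move 0.2 kcal/mol; 0.6 kcal/mol or less is the move of eight gaps in ten; taken over the 91 pairs whose gap is called in the gas phase: the same order in the conductor-like model of toluene in 86, the other order in none, too close to call in 5; this pair is among those counted. If a further pair of this class is in question, the gap in the conductor-like model of toluene is usually found within 0.6 kcal/mol of the gap in the gas phase; a single barrier moves no further here than a gap: 0.2 kcal/mol in the median against 0.2 kcal/mol; none of these numbers says how accurate the continuum model is. Here the gap moves by 0.1 kcal/mol, which is within the allowance of 0.6 kcal/mol; the ethyl member has the lower barrier in the gas phase and in the conductor-like model of toluene alike: the order holds.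

How often such an estimate holds was counted on some computed cases of the class; for further cases it may hold less often.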